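Which groups sit on and next to the reacting atoms of `N#[C:6][C@@H:3](O)[C:4](O)=[O:9]>>N#[C:6][O:9]/[C:4](O)=[CH:3]\O`? C3 carries a hydrogen, a hydroxyl group, the cyano group through its carbon C6, and the neighbouring carbon C4. C4 is the carbon of a carboxylic acid group: it carries a hydroxyl group and, by a double bond, the oxygen O9. C6 is triply bonded to a nitrogen. C3 is drawn as a stereocentre. No atom carries a formal charge in either structure, and both structures hold the same atoms, so the two are isomers.

Steps of two public data sets, computed anew, with the same pattern of forming, breaking and order-changing bonds between the same elements make up its class.

Which bonds form and which break? One of each. C6-O9 forms, joining the cyano carbon to the oxygen of the acid's double bond. C3-C6 breaks, and the cyano group leaves the carbon that held it.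

Which bonds change their order? Two, both in the carbon-carbon-oxygen chain of the acid end. C3-C4 rises to a double bond. C4-O9 drops to a single bond.

Which parts of the molecule stand unchanged? The hydroxyl group on C3, the hydroxyl group on C4, the hydrogen on C3 and the carbon-nitrogen triple bond appear on both sides as drawn.

What is new in the product? It has a carbon-carbon double bond with a hydroxyl group on each of its carbons, and O9 now bears the cyano group and links it to C4. C3 is a stereocentre no longer.

What do the reacting atoms form at the saddle point? They form a ring of four atoms: C3, C4, O9 and C6.

On geometries from B3LYP-D3(BJ)/def2-SVP throughout: electronic energies in the gas phase, with barriers from the minimum at the reactant end of the path.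

The barrier of this step: 95.9 kcal/mol at M06-2X/def2-TZVP; 96.0 kcal/mol at ωB97M-V/def2-TZVP; the move, +0.1 kcal/mol.

For that change the class's median is -0.4 kcal/mol over 241 steps computed alike; eight of ten lie between -1.3 kcal/mol and +0.7 kcal/mol; this step lies inside that span.

The class's median move, -0.4 kcal/mol, is small: what counts on a next step of this class computed alike is the allowance: the barrier at M06-2X/def2-TZVP with the median added came within 1.1 kcal/mol of the barrier at ωB97M-V/def2-TZVP in eight of ten or more of these steps.

For this step the sum is 95.5 kcal/mol and the barrier at ωB97M-V/def2-TZVP 96.0 kcal/mol: 0.5 kcal/mol apart, within the allowance; without the median added the miss is 0.1 kcal/mol; this step is one of the 241 steps counted.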